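`CC[C:3](C)=[N+:1]=[N-:4].N#CC[CH:2]=[CH2:8]`

Two bonds have to be made: C3-C8 forms and N4-C2 forms. No bond of either molecule is lost outright. The partners are the diazo compound `CC[C:3](C)=[N+:1]=[N-:4]` and the alkene `N#CC[CH:2]=[CH2:8]`, and what they give is `CC[C@:3]1(C)[N:1]=[N:4][C@H:2](CC#N)[CH2:8]1`.

What do the drawn structures say about the atoms in between? In the diazo compound C3 carries an ethyl and a methyl group and is joined to N1, which bears the positive formal charge; the terminal N4 bears the negative one. In the alkene C8 is the methylene end, and C2 carries the chain that ends in the cyano group. C3-N1 drops to a single bond, and so does C8-C2. The nitrogen-nitrogen link is drawn double on both sides of the arrow, and both formal charges are gone in the product.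

What shape does the saddle point take? The carbon end of the diazo unit meets C8 while the nitrogen end meets C2, so the reacting atoms C3, N1, N4, C2 and C8 form a ring of five atoms at the transition state. The saddle point and the minima on both sides were optimised at B3LYP-D3(BJ)/def2-SVP in the gas phase. Every other level named below is a single point on those structures.

How high is the barrier of this step, and how does the number differ once the level is changed? An energy needs its convention, and it is this: what follows is electronic energy at B3LYP-D3(BJ)/def2-SVP in the gas phase wherever nothing else is named, with each barrier counted from the separated molecules.

What does the change to the second basis set do while the rest of the name stays? In this calculation, set against B3LYP-D3(BJ)/def2-SVP, B3LYP-D3(BJ)/def2-TZVP//B3LYP-D3(BJ)/def2-SVP raises the barrier, counted from the separated molecules, by 2.7 kcal/mol, both in electronic energy in the gas phase.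

What comes of the level whose name lacks the dispersion term and carries yet another basis set? Here set against B3LYP-D3(BJ)/def2-SVP, B3LYP/6-31G(d)//B3LYP-D3(BJ)/def2-SVP raises the barrier, counted from the separated molecules, by 7.6 kcal/mol, both in electronic energy in the gas phase.

And what of the level with the other functional name and the geometry's own basis set? For this saddle point, set against B3LYP-D3(BJ)/def2-SVP, PBE0-D3(BJ)/def2-SVP//B3LYP-D3(BJ)/def2-SVP moves the barrier, counted from the separated molecules, by 0.5 kcal/mol, which counts as about the same, both in electronic energy in the gas phase.

Which barriers stand behind these shifts? At the geometry's own level the computed result is a barrier in electronic energy above the separated molecules at B3LYP-D3(BJ)/def2-SVP in the gas phase that comes to 4.8 kcal/mol. The single points on the same structures yield a barrier in electronic energy above the separated molecules at B3LYP-D3(BJ)/def2-TZVP//B3LYP-D3(BJ)/def2-SVP in the gas phase that comes to 7.6 kcal/mol. Next in the order of levels stands a barrier in electronic energy above the separated molecules at B3LYP/6-31G(d)//B3LYP-D3(BJ)/def2-SVP in the gas phase that comes to 12.5 kcal/mol. The remaining level has a barrier in electronic energy above the separated molecules at PBE0-D3(BJ)/def2-SVP//B3LYP-D3(BJ)/def2-SVP in the gas phase that comes to 4.3 kcal/mol.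

What does closing the two bonds return between the separate molecules and the cyclic product? The optimised minima give a reaction energy of -38.1 kcal/mol in electronic energy between the separate, relaxed molecules of the two sides at B3LYP-D3(BJ)/def2-SVP in the gas phase. With the second basis set comes a reaction energy of -33.8 kcal/mol in electronic energy between the separate, relaxed molecules of the two sides at B3LYP-D3(BJ)/def2-TZVP//B3LYP-D3(BJ)/def2-SVP in the gas phase. The third level in the order has a reaction energy of -33.4 kcal/mol in electronic energy between the separate, relaxed molecules of the two sides at B3LYP/6-31G(d)//B3LYP-D3(BJ)/def2-SVP in the gas phase. The list closes with a reaction energy of -46.0 kcal/mol in electronic energy between the separate, relaxed molecules of the two sides at PBE0-D3(BJ)/def2-SVP//B3LYP-D3(BJ)/def2-SVP in the gas phase. Outside that comparison, ωB97M-V/def2-TZVP, which benchmarks usually find more accurate, gives this step a barrier of 8.4 kcal/mol and a reaction energy of -44.5 kcal/mol on the same geometries.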